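The question is how high the barrier of the step `CCC[S:7][O:1][CH2:9][C:2]#[C:8]CC>>CCC[S@@:7]([C:8](CC)=[C:2]=[CH2:9])=[O:1]` lies and what its transition state looks like.

The forecaster could see the structures, the bonds that change, the level and the medium. It could not see any number of the calculation: no energy, no length and no bond order. The structures themselves can be read as follows. In the reactant `CC[C:8]#[C:2][CH2:9][O:1][S:7]CCC` a propyl chain is bonded to S7, S7 is bonded to O1, and O1 is bonded to the methylene carbon C9. C9 is bonded to C2, and C2 is joined by a triple bond to C8, which bears an ethyl group. In the product `[CH2:9]=[C:2]=[C:8](CC)[S@@:7](=[O:1])CCC` S7 carries the propyl chain, a double bond to O1 and a single bond to C8. C8, C2 and C9 form the cumulated double bonds of an allene, with C9 as a methylene end. The bond C8-S7 forms and the bond C9-O1 breaks.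

The step drawn here, read from left to right, is a [2,3]-sigmatropic rearrangement of a propargylic sulfenate to an allenyl sulfoxide.

The forecaster pictured a sulfur lone pair attacking the far alkyne carbon C8. It reasoned that the carbon-oxygen bond would release during that attack. The forecaster argued that a weak sulfur-oxygen single bond would give way to a very stable sulfoxide group, so the step should run strongly downhill. A step with that driving force should have an early transition state resembling the reactant. The carbon-oxygen bond should be only modestly stretched there, and the new carbon-sulfur bond should still be long. The forecaster assumed that the simple alkyl groups on sulfur and on C8 would leave this picture unchanged. The forecaster reasoned that soft, polarizable sulfur and long, easily reorganized bonds should keep the barrier low. From this the forecaster inferred one value for the barrier and one length each for C8-S7 and C9-O1.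

What follows is free energy (low modes after Grimme, 1 M) at ωB97M-V/def2-TZVP on geometries from B3LYP-D3(BJ)/def2-SVP in the gas phase wherever nothing else is named, with each barrier counted from the reactant at its lowest located minimum. Across the whole step the calculation gives a -2.4 kcal/mol reaction energy in free energy (low modes after Grimme, 1 M) between the separate, relaxed molecules of the two sides at ωB97M-V/def2-TZVP//B3LYP-D3(BJ)/def2-SVP in the gas phase. At this level the reaction energy lies higher than the forecaster's guess of a strongly downhill step would put it. The path has a single stage. The transition state on that path stands at a barrier of 22.6 kcal/mol in free energy (low modes after Grimme, 1 M) above the reactant at its lowest located minimum at ωB97M-V/def2-TZVP//B3LYP-D3(BJ)/def2-SVP in the gas phase. The blind forecast of 16.0 kcal/mol for the barrier in free energy (low modes after Grimme, 1 M) above the reactant at its lowest located minimum at ωB97M-V/def2-TZVP//B3LYP-D3(BJ)/def2-SVP in the gas phase lies 6.6 kcal/mol under the calculated value.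

The next question concerns the two bonds drawn as changing at the saddle point. The new bond has a C8-S7 distance of 1.85 Å at the product end of the path, and the optimised saddle point has a C8-S7 distance of 2.31 Å at the transition state. The forecast of 2.45 Å for C8-S7 is 0.14 Å longer than the calculated value and counts as a hit.

The bond that breaks starts from a C9-O1 distance of 1.43 Å at the reactant end of the path, and the same saddle point has a C9-O1 distance of 1.97 Å at the transition state. The forecast of 1.95 Å for C9-O1 is 0.02 Å shorter than the calculated value and counts as a hit.

Lengths alone leave the electrons out of the account, so bond orders and charges come next. By bond order is meant the Wiberg bond order in the IAO basis, by charge the IAO charge, at B3LYP-D3(BJ)/def2-SVP. Along the path, S7 carries 0.31 e on S7 at the reactant end of the path, then 0.67 e on S7 at the transition state. Its partner O1 carries -0.50 e on O1 at the reactant end of the path, then -0.68 e on O1 at the transition state.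

At the transition state the reacting atoms S7, O1, C9, C2 and C8 form a ring of five atoms. The two bonds that form and break appear in the computed structure as C8-S7 with a bond order of 0.39 and C9-O1 with a bond order of 0.42. Three further bonds of the ring stand as C2-C9 with a bond order of 1.47, O1-S7 with a bond order of 1.14 and C8-C2 with a bond order of 2.29.

How far have the two drawn bonds come at this point? C8-S7 stands at 49% of its change in bond order, and C9-O1 stands at 57% of its change in bond order. The two forming and breaking bonds have made 53% of their change in bond order on average, with a synchronicity of 0.93 at the transition state. On the look of the transition state, the blind forecast that the transition state would be early does not hold: this is a central transition state.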